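The reactant side is one open chain: a terminal methylene group on a carbon that also bears the carboxylic acid group, joined to a carbon with one amino group, which is double-bonded to an end carbon with two amino groups. The labelled reaction is `C=[C:1]([C:4](=O)O)[C:7](N)=[C:5](N)N>>C=[C:1]=[C:7](N)[C:5](N)(N)[C:4](=O)O`. As drawn, the acid group changes its place along the chain: C4-C5 forms and C4-C1 breaks, and the product is an allene.

The IAO charges on the labelled atoms, at B3LYP-D3(BJ)/def2-SVP, in e, each at the reactant end of the path, at the transition state and at the product end: C4 0.50, 0.43, 0.51; C1 -0.06, -0.10, -0.09; C7 -0.01, 0.22, 0.05; C5 0.18, 0.15, 0.19. C7 is the middle carbon of the chain, the one with a single amino group, standing between the carbon that gives up the acid group and the carbon that receives it; C7 is more positive at the transition state than at either end of the path: by 0.23 e than at the reactant end, by 0.17 e than at the product end.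

Once more in the order reactant end of the path, transition state, product end, the bonds that change have these Wiberg orders (IAO basis, at B3LYP-D3(BJ)/def2-SVP): C4-C5 0.00, 0.75, 0.90; C4-C1 0.98, 0.69, 0.00; C7-C1 1.08, 1.15, 1.79; C7-C5 1.55, 0.96, 0.91. C4 is the carbonyl carbon of the acid group, and with C1, C7 and C5 it closes the ring of four atoms at the transition state. For the two bonds at C4, of the bonds that form or break, C4-C5, which forms, has come furthest at the transition state, 83% of its change in bond order, and C4-C1, which breaks, least, 30%. The synchronicity at the transition state is 0.52: it is counted only over the bonds that form or break (C4-C5 and C4-C1), not over those that only change their order, and 1 would mean that all of them have gone through the same share of their change in bond order. In the mode that belongs to the single imaginary frequency of 507i cm-1 at the transition state, C4-C1 has the largest share of the stretching of the two forming and breaking bonds: 74%.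

Both bonds of C7 within the chain are among those that change their order. The Wiberg orders of an atom's own changing bonds, summed at the reactant end of the path, then at the transition state, then at the product end: C7 (C7-C1 and C7-C5): 2.63, 2.11, 2.70, with its lowest value at the transition state. Of every 100 labelled carbon and hydrogen atoms, in the steps computed for this set as this one was, that have two or more changing bonds and are more positive at the transition state than at either end of the path, the sum of these bonds' orders is lowest at the transition state, by 0.10 or more against both ends, in 84, neither lowest nor highest by that much in 15, and highest in 1; C7 is one of the 84 with the lowest sum at the transition state.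

For moving the acid group from C1 to C5, the calculation gives a barrier in electronic energy above the minimum at the reactant end of the path at ωB97M-V/def2-TZVP//B3LYP-D3(BJ)/def2-SVP in the gas phase that comes to 59.2 kcal/mol.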